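The bonds that have to be made and broken can be read from the reaction as drawn, `[H]/N=[C:3](/NN/[C:2](C)=[N:7]\[H])[NH2:4]>>[H]/N=[C:3]1/NN[C:2](C)([NH2:4])[NH:7]1`. Its class: steps of two public data sets, computed anew, in which bonds between the same elements form, break and change their order in the same pattern. C2-N4 and C3-N7 are the two bonds to be made, C3-N4 is the one to be broken, and C2-N7 drops to a single bond. The reactant is a neutral open chain with no ring. At its centre stand two singly bonded nitrogens, each bearing one hydrogen and neither carrying a label; they stay bonded to each other and to their carbons through the step. One end of this link is C3. C3 bears the amino group N4 and an imino group, a double bond to an unlabelled nitrogen that holds one hydrogen. The other end of the link is C2. C2 bears a methyl group and a double bond to N7, and N7 holds one hydrogen. Each of the two carbons thus has a double bond to nitrogen and a single bond to the link, and the third substituent differs: the amino group on C3, the methyl group on C2. N4 passes from C3 to C2, while N7 stays on C2 and takes on C3 as a second carbon neighbour. N4 holds two hydrogens on both sides of the arrow and N7 holds one, so no hydrogen changes place in the step. At the saddle point the reacting atoms C2, N4, C3 and N7 form a ring of four atoms. The new bond C3-N7 closes a ring of five atoms in the product: C3, N7, C2 and the two nitrogens of the link. Outside that ring, C2 there bears the methyl group and the amino group N4, and C3 bears the imino group. Counted from the minimum at the reactant end of the path: electronic energies, gas phase, geometries from B3LYP-D3(BJ)/def2-SVP throughout. -1.6 kcal/mol: by so much this step's barrier moves from B3LYP/def2-SVP, 76.4 kcal/mol, to B3LYP-D3(BJ)/def2-SVP, 74.8 kcal/mol. That move has a median of -0.6 kcal/mol in its class (101 steps computed alike) and runs from -1.7 kcal/mol to +0.2 kcal/mol in eight of ten: this step lies inside that span. The barrier at B3LYP/def2-SVP with the class's median added came within 1.1 kcal/mol of the barrier at B3LYP-D3(BJ)/def2-SVP in eight of ten or more of these steps: allow for as much on a next step of the class. For this step too the sum came within the allowance: 75.8 kcal/mol, 1.0 kcal/mol from its barrier at B3LYP-D3(BJ)/def2-SVP; without the median added the miss is 1.6 kcal/mol; this step is one of the 101 steps counted.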